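On the alkene `C[C:4](CO)=[CH2:7]`, C4 carries a methyl group and a hydroxymethyl group and has no hydrogen, while its double-bond partner C7 is a methylene end with two hydrogens. The hydroxyl group stands one carbon away from C4, on the methylene of the hydroxymethyl group, and takes no part in the bonds that change. Diazomethane `[CH2:1]=[N+:9]=[N-:5]` has no substituent other than hydrogen: C1 carries two hydrogens and is double-bonded to the central nitrogen N9, which bears a formal positive charge, and N9 is double-bonded to the terminal nitrogen N5, which bears a formal negative charge. Two bonds form: the new bond C1-C7 joins the carbon of diazomethane to the methylene end of the alkene, and the new bond N5-C4 joins the terminal nitrogen to the substituted alkene carbon. C1-N9 drops to a single bond, and C7-C4 drops to a single bond. No atom is lost. The product `C[C@:4]1(CO)[N:5]=[N:9][CH2:1][CH2:7]1` is a neutral five-membered ring of three carbons and two adjacent nitrogens. Its atoms run C4, N5, N9, C1, C7 and back to C4. The link between the two nitrogens is drawn double here, as it is in diazomethane, and the formal charges are gone. C1 and C7 are now neighbouring ring methylenes. The methyl and hydroxymethyl groups remain on C4, which is bonded to N5 and C7 in the ring. With four different groups, C4 is a stereocentre, and the drawing gives one of its two mirror-image forms.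

As drawn, this reaction is a 1,3-dipolar cycloaddition of a diazo compound to an alkene; a card of that class is counted over 55 such reactions that we have computed ourselves, each with a path that joins its two ends; all of them are computed here along the path that bonds the substituted carbon of the alkene to the nitrogen end of the dipole, pair a diazo compound with a 1,1-disubstituted alkene, and vary in the group on the diazo carbon and in the second group on the carbon that bears a methyl group. Energies are electronic energies at ωB97M-V/def2-TZVP//B3LYP-D3(BJ)/def2-SVP in the gas phase; a barrier counts from the separated molecules. The card's barriers have a median of 16.9 kcal/mol; eight of ten lie between 11.4 kcal/mol and 22.4 kcal/mol. As an estimate for a member left out, the median of the others has a mean absolute error of 3.8 kcal/mol; for 31% of the members it lies within two kcal/mol. Made without this reaction, the estimate is 16.7 kcal/mol. Calculated, the barrier is 17.3 kcal/mol. This barrier lies inside the span in which eight of ten of the card's barriers lie. The estimate missed by 0.6 kcal/mol, too low; that is smaller than the card's mean error of 3.8 kcal/mol. At the saddle point, for C1-C7 the card's middle eight tenths run from 2.11 Å to 2.24 Å, the card's estimate is 2.19 Å, the calculated length 2.24 Å; for N5-C4 the card's middle eight tenths run from 2.21 Å to 2.47 Å, the card's estimate is 2.32 Å, the calculated length 2.37 Å. By how far its bonds have changed, this is an early transition state.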